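`COC(=O)c1ccc(N=[C:2]=[N:5]C)cc1.[O:3]=[CH:1][OH:9]`

Two bonds have to be made and one has to go: N5-H9 and C2-O3 are the new ones, and O9-H9 is lost, in the reaction `COC(=O)c1ccc(N=[C:2]=[N:5]C)cc1.[O:3]=[CH:1][OH:9]>>COC(=O)c1ccc(/N=[C:2](/[NH:5]C)[O:3][CH:1]=[O:9])cc1`. On the left stands the carbodiimide `C[N:5]=[C:2]=Nc1ccc(C(=O)OC)cc1`. Its middle carbon is C2, joined to N5, which carries a methyl group, and to a second nitrogen, which carries the benzene ring with the methyl ester at the para position. Its partner is the acid `[O:3]=[CH:1][OH:9]`, where C1 carries one hydrogen, the doubly bonded O3 and the singly bonded O9, and O9 carries H9. Reading the labels across the arrow, H9 moves over from O9 to N5 and O3 ends up on C2. So the carbonyl oxygen of the acid is the one that bonds to carbon, and the hydroxyl oxygen O9 is the one that hands over its hydrogen. The product is `C[NH:5]/[C:2](=N/c1ccc(C(=O)OC)cc1)[O:3][CH:1]=[O:9]`. As drawn, C1-O9 rises to a double bond, O3-C1 drops to a single bond and N5-C2 drops to a single bond. The ring and its ester group are the same on both sides.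

As drawn, from left to right, this step is an addition of a carboxylic acid to a carbodiimide over a ring of six, giving the O-acylisourea.

Now for the path itself, and for the terms it is told in. Here the level is B3LYP-D3(BJ)/def2-SVP in the gas phase, energies are told in electronic energy and a barrier is measured from the complex of the two partners, save where something else is named. Bond orders are Wiberg bond orders in the IAO basis.

The atoms to watch are H9 with O9 and N5, and C2 with O3. On the computed path, at 26% of the stretch of the path in which the bonds change, the electronic energy at B3LYP-D3(BJ)/def2-SVP in the gas phase is 9.6 kcal/mol above the complex of the two partners, with N5-H9 at 1.51 Å (bond order 0.23), C2-O3 at 2.28 Å (0.08), O9-H9 at 1.03 Å (0.62).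

Where does the transition state lie? The transition state is reached at 42% of the stretch of the path in which the bonds change. How high is it? The calculation assigns it a barrier of 14.9 kcal/mol at B3LYP-D3(BJ)/def2-SVP in the gas phase, in electronic energy, above the complex of the two partners. Beside it stands a barrier of 17.6 kcal/mol at ωB97M-V/def2-TZVP//B3LYP-D3(BJ)/def2-SVP in the gas phase, in electronic energy, above the complex of the two partners. How far have the bonds moved by then? The three forming and breaking bonds have made 46% of their change in bond order at the transition state, on average: by that measure (under 40% early, over 60% late) it is central; where it lies on the way, in per cent of the stretch, is another measure. Which of the two new bonds has come further at that point? At the transition state, N5-H9 is further along than C2-O3. And how does the breaking O9-H9 stand against the new N5-H9? O9-H9 and N5-H9 are about equally far along at the transition state.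

The path runs in one stage. Do the three bonds change together or one after the other? Along the path O9-H9 changes before C2-O3, and along the path O9-H9 and N5-H9 change together. Where on the path are N5-H9 and C2-O3 half changed? N5-H9 is half changed at 40% of the stretch of the path in which the bonds change, and C2-O3 is half changed at 62% of that stretch.

Now read C2-O3 again, with N5-H9 and O9-H9 beside it. The calculation then reports that at 99% of the stretch of the path in which the bonds change, the electronic energy at B3LYP-D3(BJ)/def2-SVP in the gas phase is 2.0 kcal/mol below the complex of the two partners, with N5-H9 at 1.02 Å (bond order 0.81), C2-O3 at 1.46 Å (0.86), O9-H9 at 1.74 Å (0.08). From the point at 99% of that stretch the energy has 5.4 kcal/mol yet to fall to the minimum at the product end of the path. The step has a reaction energy of -7.4 kcal/mol at B3LYP-D3(BJ)/def2-SVP in the gas phase, in electronic energy, between the minima at the two ends of the path.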